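`C[CH2:4][CH:9](N)[NH:7][C:8](=O)C#N`

Two bonds have to break and one has to form. C9-C4 breaks and N7-C8 breaks, while C4-C8 forms. In the reactant `C[CH2:4][CH:9](N)[NH:7][C:8](=O)C#N`, C9 carries an ethyl group through C4, an amino group, and the amide nitrogen N7, which in turn holds the acyl carbon C8 with its cyano group. The products are `[H]/[N:7]=[CH:9]\N` and `C[CH2:4][C:8](=O)C#N`. The ethyl group leaves C9 and ends on C8, and the drawn structures show that C9-N7 rises to a double bond.

What does the saddle point look like? The reacting atoms C4, C9, N7 and C8 form a ring of four atoms there. That is all the drawing can tell. How high is the barrier for such an exchange, and how does the answer depend on the level at which it is asked? Before any number, one has to know what it refers to: unless something else is named, an energy here is an electronic energy at B3LYP-D3(BJ)/def2-SVP in the gas phase, and a barrier is counted from the minimum at the reactant end of the path. The saddle point and the minima on both sides of it were optimised at that level, and every other level named below is a single point on those structures.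

How high is the climb at the level of the geometries? The optimised structures yield a barrier of 76.3 kcal/mol in electronic energy above the minimum at the reactant end of the path at B3LYP-D3(BJ)/def2-SVP in the gas phase. And where does the product end lie? The same structures show a reaction energy of 14.5 kcal/mol in electronic energy between the minima at the two ends of the path at B3LYP-D3(BJ)/def2-SVP in the gas phase.

What comes out if the dispersion correction is left off and the basis set is kept? The single points give a barrier of 78.3 kcal/mol in electronic energy above the minimum at the reactant end of the path at B3LYP/def2-SVP//B3LYP-D3(BJ)/def2-SVP in the gas phase. Set against the starting level, in electronic energy in the gas phase, the change from B3LYP-D3(BJ)/def2-SVP to B3LYP/def2-SVP//B3LYP-D3(BJ)/def2-SVP raises the barrier, counted from the minimum at the reactant end of the path, by 2.0 kcal/mol. For the two ends of the path this level has a reaction energy of 13.6 kcal/mol in electronic energy between the minima at the two ends of the path at B3LYP/def2-SVP//B3LYP-D3(BJ)/def2-SVP in the gas phase.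

Next comes a different level, with another basis set as well. What does it make of the same saddle point? It returns a barrier of 80.6 kcal/mol in electronic energy above the minimum at the reactant end of the path at M06-2X/def2-TZVP//B3LYP-D3(BJ)/def2-SVP in the gas phase. As for the difference, in electronic energy in the gas phase, the change from B3LYP-D3(BJ)/def2-SVP to M06-2X/def2-TZVP//B3LYP-D3(BJ)/def2-SVP raises the barrier, counted from the minimum at the reactant end of the path, by 4.3 kcal/mol. The product end is found with a reaction energy of 14.5 kcal/mol in electronic energy between the minima at the two ends of the path at M06-2X/def2-TZVP//B3LYP-D3(BJ)/def2-SVP in the gas phase.

One level is still to be asked, on that same second basis set. Its answer for the climb is a barrier of 80.8 kcal/mol in electronic energy above the minimum at the reactant end of the path at ωB97M-V/def2-TZVP//B3LYP-D3(BJ)/def2-SVP in the gas phase. Its answer for the two ends is a reaction energy of 14.1 kcal/mol in electronic energy between the minima at the two ends of the path at ωB97M-V/def2-TZVP//B3LYP-D3(BJ)/def2-SVP in the gas phase. What is the distance from the level of the geometries? Here, in electronic energy in the gas phase, the change from B3LYP-D3(BJ)/def2-SVP to ωB97M-V/def2-TZVP//B3LYP-D3(BJ)/def2-SVP raises the barrier, counted from the minimum at the reactant end of the path, by 4.5 kcal/mol.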